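The question is how high the barrier of the step `FC(F)(F)[C:7]([CH:4]=[CH2:8])=[CH2:3].C[C:6](C=O)=[CH2:2]>>C[C@@:6]1(C=O)[CH2:3][C:7](C(F)(F)F)=[CH:4][CH2:8][CH2:2]1` stands, and from which zero and in which kind of energy that height is read.

C7 carries the trifluoromethyl group and is bonded to C3 and C4. C6 carries a methyl group and a formyl group and is joined to C2 by a double bond. C3 and C8 are the methylene ends of the fluorinated molecule, and C2 is the methylene end of the other. Two bonds form, C8-C2 and C3-C6, and a ring of six atoms closes. C7-C3, C8-C4 and C2-C6 each drop to a single bond, while C4-C7 rises to a double bond.

As drawn, from left to right, this step is a Diels-Alder reaction.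

The forecaster reasoned that three pi bonds become two sigma bonds and one pi bond, and it concluded that the step should be strongly downhill. The formyl group on C6 should make the double bond a good acceptor. The trifluoromethyl group on C7 should weaken the donor ability of the molecule that bears it, and the forecaster reasoned that this poorly polarized pairing should lift the barrier. The forecaster expected the quaternary carbon formed at C6 to raise the barrier and to temper the energy released.

For what follows, here the level is ωB97M-V/def2-TZVP//B3LYP-D3(BJ)/def2-SVP in the gas phase, energies are told in electronic energy and a barrier is measured from the separated molecules, save where something else is named. The calculation gives a barrier of 18.1 kcal/mol in electronic energy above the separated molecules at ωB97M-V/def2-TZVP//B3LYP-D3(BJ)/def2-SVP in the gas phase. As to the climb, the blind forecast of 23.0 kcal/mol for the barrier in electronic energy above the separated molecules at ωB97M-V/def2-TZVP//B3LYP-D3(BJ)/def2-SVP in the gas phase was 4.9 kcal/mol too high.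

This height is one of several that the same saddle point has. First comes a barrier of 19.7 kcal/mol in electronic energy with zero-point energy above the separated molecules at ωB97M-V/def2-TZVP//B3LYP-D3(BJ)/def2-SVP in the gas phase. Next stands a barrier of 19.0 kcal/mol in enthalpy above the separated molecules at ωB97M-V/def2-TZVP//B3LYP-D3(BJ)/def2-SVP in the gas phase. The first free-energy value is a barrier of 32.7 kcal/mol in free energy (harmonic, 1 atm) above the separated molecules at ωB97M-V/def2-TZVP//B3LYP-D3(BJ)/def2-SVP in the gas phase. Treating the low modes differently leaves a barrier of 33.6 kcal/mol in free energy (low modes after Grimme, 1 atm) above the separated molecules at ωB97M-V/def2-TZVP//B3LYP-D3(BJ)/def2-SVP in the gas phase.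

The standard state of a free energy for dissolved molecules is the fixed concentration at which each species is taken to stand. With that change the harmonic treatment gives a barrier of 30.8 kcal/mol in free energy (harmonic, 1 M) above the separated molecules at ωB97M-V/def2-TZVP//B3LYP-D3(BJ)/def2-SVP in the gas phase. The low-mode treatment at the same state gives a barrier of 31.7 kcal/mol in free energy (low modes after Grimme, 1 M) above the separated molecules at ωB97M-V/def2-TZVP//B3LYP-D3(BJ)/def2-SVP in the gas phase.

The calculation also finds a barrier of 19.7 kcal/mol in electronic energy above the complex of the two partners at ωB97M-V/def2-TZVP//B3LYP-D3(BJ)/def2-SVP in the gas phase. The same zero also carries a barrier of 22.4 kcal/mol in free energy (low modes after Grimme, 1 M) above the complex of the two partners at ωB97M-V/def2-TZVP//B3LYP-D3(BJ)/def2-SVP in the gas phase. Counted from the complex of the two partners the barrier in electronic energy at B3LYP-D3(BJ)/def2-SVP in the gas phase is 3.8 kcal/mol higher than counted from the separated molecules. Keep basis-set superposition in mind: with a double-zeta basis, partners that sit close use each other's basis functions, so the complex and the saddle point both come out a few kcal/mol too low relative to the separated molecules.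

What remains is where the step leads. The path ends with a reaction energy of -40.1 kcal/mol in electronic energy between the minima at the two ends of the path at ωB97M-V/def2-TZVP//B3LYP-D3(BJ)/def2-SVP in the gas phase. The balance shows a reaction energy of -47.0 kcal/mol in electronic energy between the separate, relaxed molecules of the two sides at ωB97M-V/def2-TZVP//B3LYP-D3(BJ)/def2-SVP in the gas phase. The blind forecast of -37.0 kcal/mol for the reaction energy in electronic energy between the separate, relaxed molecules of the two sides at ωB97M-V/def2-TZVP//B3LYP-D3(BJ)/def2-SVP in the gas phase was 10.0 kcal/mol too high.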